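The bonds change in a ring of five atoms, and the reaction as drawn is `CC(=O)[C:2]#[N+:7][O-:1].N#CC[N:6]=[CH2:8]>>CC(=O)[C:2]1=[N:7][O:1][CH2:8][N:6]1CC#N`. As drawn, from left to right, this step is a 1,3-dipolar cycloaddition of a nitrile oxide to an imine. I start with what the drawing tells me. On the left, C2 carries the acetyl group and is triply bonded to N7, which has the formal plus charge and is joined to O1, which has the formal minus charge. The other molecule has a methylene end, C8, double-bonded to N6, and N6 carries a cyanomethyl group. Two bonds form: C2-N6 and O1-C8. C2-N7 is drawn triple on the left and double on the right. N6-C8 drops to a single bond. The formal charges are gone in the product, where C2, N7, O1, C8 and N6 make up the new ring.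

As a chemist I want one number for the climb to the saddle point. How high is it? Is there really one number, or several? What separates them, and where does the count begin?

What follows is electronic energy at ωB97M-V/def2-TZVP on geometries from B3LYP-D3(BJ)/def2-SVP in the gas phase wherever nothing else is named, with each barrier counted from the separated molecules. On that footing the saddle point carries an 8.1 kcal/mol barrier in electronic energy above the separated molecules at ωB97M-V/def2-TZVP//B3LYP-D3(BJ)/def2-SVP in the gas phase.

Now for the other kinds of energy. Zero-point energy is the energy that a molecule's vibrations keep even in their lowest state. Once it is included, the calculation arrives at an 8.9 kcal/mol barrier in electronic energy with zero-point energy above the separated molecules at ωB97M-V/def2-TZVP//B3LYP-D3(BJ)/def2-SVP in the gas phase. Enthalpy comes next, with an 8.5 kcal/mol barrier in enthalpy above the separated molecules at ωB97M-V/def2-TZVP//B3LYP-D3(BJ)/def2-SVP in the gas phase. Free energy brings a 21.3 kcal/mol barrier in free energy (harmonic, 1 atm) above the separated molecules at ωB97M-V/def2-TZVP//B3LYP-D3(BJ)/def2-SVP in the gas phase. The other treatment of the low modes yields a 22.1 kcal/mol barrier in free energy (low modes after Grimme, 1 atm) above the separated molecules at ωB97M-V/def2-TZVP//B3LYP-D3(BJ)/def2-SVP in the gas phase. Moving to the other standard state gives a 19.4 kcal/mol barrier in free energy (harmonic, 1 M) above the separated molecules at ωB97M-V/def2-TZVP//B3LYP-D3(BJ)/def2-SVP in the gas phase and a 20.2 kcal/mol barrier in free energy (low modes after Grimme, 1 M) above the separated molecules at ωB97M-V/def2-TZVP//B3LYP-D3(BJ)/def2-SVP in the gas phase.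

Each of those counts from the two molecules apart. There is also a second place to start. From there the saddle point stands at a 15.1 kcal/mol barrier in electronic energy above the complex of the two partners at ωB97M-V/def2-TZVP//B3LYP-D3(BJ)/def2-SVP in the gas phase. The same start gives a 15.0 kcal/mol barrier in electronic energy with zero-point energy above the complex of the two partners at ωB97M-V/def2-TZVP//B3LYP-D3(BJ)/def2-SVP in the gas phase and a 14.2 kcal/mol barrier in enthalpy above the complex of the two partners at ωB97M-V/def2-TZVP//B3LYP-D3(BJ)/def2-SVP in the gas phase. For free energy the figures are a 16.8 kcal/mol barrier in free energy (harmonic, 1 atm) above the complex of the two partners at ωB97M-V/def2-TZVP//B3LYP-D3(BJ)/def2-SVP in the gas phase and a 16.3 kcal/mol barrier in free energy (low modes after Grimme, 1 atm) above the complex of the two partners at ωB97M-V/def2-TZVP//B3LYP-D3(BJ)/def2-SVP in the gas phase. The other standard state shows a 16.8 kcal/mol barrier in free energy (harmonic, 1 M) above the complex of the two partners at ωB97M-V/def2-TZVP//B3LYP-D3(BJ)/def2-SVP in the gas phase and a 16.3 kcal/mol barrier in free energy (low modes after Grimme, 1 M) above the complex of the two partners at ωB97M-V/def2-TZVP//B3LYP-D3(BJ)/def2-SVP in the gas phase.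

How far apart do the two zeros lie? Counted from the complex of the two partners the barrier in electronic energy at B3LYP-D3(BJ)/def2-SVP in the gas phase is 9.8 kcal/mol higher than counted from the separated molecules. The depth of the complex is no sharp number here: in a double-zeta basis close partners borrow each other's basis functions, and that lowers both the complex and the transition state by a few kcal/mol against the separated molecules.

Last comes where the step leads. The ring closure shows a -35.5 kcal/mol reaction energy in electronic energy between the minima at the two ends of the path at B3LYP-D3(BJ)/def2-SVP in the gas phase. The step shows a -42.3 kcal/mol reaction energy in electronic energy between the minima at the two ends of the path at ωB97M-V/def2-TZVP//B3LYP-D3(BJ)/def2-SVP in the gas phase.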